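`[CoH:3]<-1(<-[C-]#[O+])(<-[CH:4](=[CH2:5]1)CSc1ncnc2c([C@H]3[C@@H]([C@H](O)[C@H](O3)CO)O)n[nH]c12)(<-[C-:2]#[O+])<-[P:1](c1ccccc1)(C)C`

You asked what this step does to the alkene on cobalt. Begin with what stays the same on both sides: the arm on C4, where a methylene and a sulfur lead out to a pyrazole fused to a pyrimidine, which bears a sugar ring with its hydroxymethyl group, along with every ligand on Co3 apart from the alkene and H3. Here is the step: `[CoH:3]<-1(<-[C-]#[O+])(<-[CH:4](=[CH2:5]1)CSc1ncnc2c([C@H]3[C@@H]([C@H](O)[C@H](O3)CO)O)n[nH]c12)(<-[C-:2]#[O+])<-[P:1](c1ccccc1)(C)C>>[Co:3](<-[C-]#[O+])(<-[C-:2]#[O+])(<-[P:1](C)(c1ccccc1)C)[C@H:4](CSc1c2c(c(n[nH]2)[C@@H]2O[C@H](CO)[C@@H](O)[C@H]2O)ncn1)[CH3:5]`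

The step is a hydride shift from cobalt to the end carbon of a bound alkene. In the starting complex Co3 carries dimethylphenylphosphine and two carbon monoxide ligands, and Co3 also holds H3 and the alkene C4-C5 side-on. C5-H3 forms, and Co3-H3 and Co3-C5 pass into an agostic contact. In the end drawing C5 is a methyl group, while C4 is a stereocentre joined to Co3 by a sigma bond.

The drawing leaves some questions open. Where does the phosphorus stand relative to H3? At the start P1 stands beside H3 on Co3, and at the end it still stands beside H3. Does H3 part from the metal altogether? At the end H3 and C5 are held by Co3 in an agostic contact that is not drawn. How does the alkene sit as the transfer begins? The alkene starts turned across the bond from Co3 to H3 and has not fully lined up at the transition state. Which spin state applies? The complex was treated as a singlet throughout.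

Now for the shape at the three points. OrbMol v2 (a neural network potential) yielded both geometries and energies; OrbMol v2 aims to copy ωB97M-V/def2-TZVPD, and a small network trained at that level on like steps corrected both geometries and energies. Begin with the travelling hydrogen: Co3-H3 goes from 1.47 Å at the start to 1.49 Å in the transition structure and to 1.77 Å at the end. At the saddle point C5-H3 is 1.66 Å, at the end 1.16 Å, and at the transition state the angle Co3-H3-C5 comes to 83°. Turn next to the carbons. Co3-C5 runs from 2.05 Å at the start to 2.09 Å in the transition state and to 2.22 Å at the end, and Co3-C4 moves from 2.05 Å in the transition state to 1.95 Å at the end. C4-C5 is 1.40 Å at the start, 1.41 Å at the saddle point and 1.50 Å at the end. The angle C4-Co3-H3 measures 86° in the transition structure, and Co3-C2 moves from 1.81 Å at the start to 1.77 Å in the transition structure and to 1.76 Å at the end.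

That leaves the energies. The zero is the starting minimum, with gas-phase electronic energy. The path crosses a saddle point 11.4 kcal/mol above the start. One starting conformer underlies the barrier. The step ends 1.4 kcal/mol below its start, which leaves 12.8 kcal/mol for the reverse step. The electronic energies hold no zero-point energy, and a hydrogen moves in this step.

Keep the limits of this picture in view. Forms with the ligands rearranged were not computed, and no other reactive group of the molecule was tried. Just this one step of the cycle was calculated. The calculation did not choose which carbon ends on cobalt; the drawing set it.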